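Only the drawing of the step lay before the forecaster, along with the bonds that change, the level and the medium; no number of the calculation lay there. The step as drawn is `C[C:8]#[N+:7][CH2-:4].CCO[CH:6]=[C:9](C)C>>CCO[C@H:6]1[CH2:4][N:7]=[C:8](C)[C:9]1(C)C`.

As drawn, from left to right, this step is a 1,3-dipolar cycloaddition of a nitrile ylide to an alkene.

Partner A is `[CH2-:4][N+:7]#[C:8]C`, which bears C4, N7 and C8, and partner B is `CCO[CH:6]=[C:9](C)C`, which bears C6 and C9. In partner A, C4 is the methylene end, N7 stands in the middle and C8 carries a methyl group. In partner B, C6 carries the ethoxy group and a hydrogen, and C9 carries two methyl groups. Two bonds form, C8-C9 and C4-C6. The drawn product holds a five-membered ring with a carbon-nitrogen double bond.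

What should the barrier look like from these structures alone? The forecaster reasoned that partner A would bring a high-lying filled orbital and would pair most easily with an electron-poor alkene. It thought the electron-rich partner B would weaken that orbital interaction and push the barrier up. It reasoned that a reactive dipole and a strongly exothermic ring closure should keep the barrier in check.

How should the two new bonds compare at the transition state? The forecaster reasoned that the ethoxy group would make C9 the nucleophilic end of partner B. It expected C8 to act as the electrophilic end of partner A. That pairing should put C8-C9 in the more advanced position, and C4-C6 should trail as the electronically less favourable bond.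

And the look of the transition state? Both distances should stay far from final bond lengths. The forecaster concluded that the transition state would be early, since the step was expected to be strongly exothermic.

How high is the climb? Here the level is ωB97M-V/def2-TZVP//B3LYP-D3(BJ)/def2-SVP in the gas phase, energies are told in electronic energy with zero-point energy and a barrier is measured from the separated molecules, save where something else is named. The calculation gives a barrier of 12.7 kcal/mol in electronic energy with zero-point energy above the separated molecules at ωB97M-V/def2-TZVP//B3LYP-D3(BJ)/def2-SVP in the gas phase. The blind forecast of 14.0 kcal/mol for the barrier in electronic energy with zero-point energy above the separated molecules at ωB97M-V/def2-TZVP//B3LYP-D3(BJ)/def2-SVP in the gas phase came out 1.3 kcal/mol too high, which counts as a hit. Across the whole step the computed figure is a reaction energy that comes to -69.7 kcal/mol in electronic energy with zero-point energy between the separate, relaxed molecules of the two sides at ωB97M-V/def2-TZVP//B3LYP-D3(BJ)/def2-SVP in the gas phase.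

Now the distances. The optimised transition state has a C8-C9 distance of 2.34 Å at the transition state. The forecast of 2.20 Å for C8-C9 came out 0.14 Å too short, which counts as a hit. The bond between C4 and C6 comes in with a C4-C6 distance of 2.54 Å. The forecast of 2.45 Å for C4-C6 came out 0.09 Å too short, which counts as a hit. Side by side, C4-C6 at the transition state, 2.54 Å, is longer than C8-C9, 2.34 Å. The finished ring has a C8-C9 distance of 1.54 Å at the product end of the path and a C4-C6 distance of 1.55 Å.

Which orbitals lie nearest each other across the two partners? Partner A offers the HOMO of partner A at -5.3 eV at B3LYP-D3(BJ)/def2-SVP and the LUMO of partner A at -0.1 eV at B3LYP-D3(BJ)/def2-SVP. Partner B offers the HOMO of partner B at -5.6 eV at B3LYP-D3(BJ)/def2-SVP and the LUMO of partner B at 1.0 eV at B3LYP-D3(BJ)/def2-SVP. The gap from the HOMO of partner A to the LUMO of partner B at B3LYP-D3(BJ)/def2-SVP, 6.3 eV, is larger than the gap from the HOMO of partner B to the LUMO of partner A at B3LYP-D3(BJ)/def2-SVP, 5.5 eV.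

For what comes next, bond orders are Wiberg bond orders in the IAO basis and charges are IAO charges, at B3LYP-D3(BJ)/def2-SVP. Has charge moved between the partners? Partner A has given up 0.06 e of charge at the transition state, and partner B has taken up 0.06 e of charge at the transition state.

How far have the new bonds come? The calculation assigns a bond order of 0.24 for C8-C9 at the transition state and a bond order of 0.24 for C4-C6. The bond C9-C6 shows a bond order of 1.55 for C9-C6, and C4-N7 shows a bond order of 1.39 for C4-N7. C8-C9 has covered 26% of the way to its product bond order, and C4-C6 has covered 25% of the way to its product bond order. The two forming bonds have made 25% of their change in bond order on average.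

What shape has the path? Along the path the bonds change in one stage. At the transition state, C8-C9 and C4-C6 are about equally far along, and the computed path has a synchronicity of 0.98 at the transition state.

Last comes the position of the transition state along the path. The blind forecast that the transition state would be early holds: the transition state is early.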